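`CC(C)[C:1](=[CH2:7])[N-:9][N+:3]#[C:6]C`

You need to watch five bonds, C6-C7, N9-C1, C1-C7, C6-N3 and N9-N3, in this reaction: `CC(C)[C:1](=[CH2:7])[N-:9][N+:3]#[C:6]C>>CC(C)[C:1]1=[N:9][N:3]=[C:6](C)[CH2:7]1`. As drawn, from left to right, this step is a 1,5-electrocyclisation of an N-vinyl nitrile imine.

Read the left side with me. What is the reactant? It is an open chain with no ring anywhere in it. Start at the methylene end, C7, which is doubly bonded to C1. C1 is singly bonded to N9, and N9 carries the formal negative charge. N9 is singly bonded to N3, which carries the formal positive charge and is triply bonded to C6. So you can walk along five heavy atoms in a row: C7, C1, N9, N3, C6.

What sits on those atoms? C1 bears an isopropyl group, beside its bonds to C7 and N9. C6 bears a methyl group. C7 carries two hydrogens and no other group. N9 and N3 carry no substituent.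

Which bond is new? There is one: C6-C7 forms. It joins the two ends of the chain, so a ring closes. Does anything break outright? Nothing does, and the other four bonds all stay in place as bonds. Take them one at a time. C1-C7 drops to a single bond. N9-C1 rises to a double bond. C6-N3 drops from a triple bond to a double bond. N9-N3 is drawn as a single line on both sides of the arrow.

Now look at the right side. What have you got? The product is a neutral five-membered ring, with both formal charges gone. Going round it, you meet C1, N9, N3, C6 and C7, so the two nitrogens are neighbours. C1 is doubly bonded to N9, and N3 is doubly bonded to C6. C7 is the one ring atom with no double bond, and it keeps its two hydrogens between C1 and C6. The isopropyl group is still on C1 and the methyl group is still on C6, so these two groups stand on the two ring carbons on either side of C7.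

At B3LYP-D3(BJ)/def2-SVP in the gas phase: electronic energies, counted from the minimum at the reactant end of the path; a bond's progress is the share made of its change in Wiberg bond order between the path's two ends. 17.9 kcal/mol is the barrier, -39.5 kcal/mol the reaction energy. The saddle point has C6-C7 at 2.40 Å (bond order 0.33). The 104 steps of its class, computed alike, have a median of 26% for how far the forming bond has come at the saddle point, and eight of ten lie between 25% and 28%; here it is 27%: this step lies at the upper edge of that span, within a point of its end. Of these steps the half with a reaction energy of -39.9 kcal/mol or under has its saddle points at a median of 26%, the other half at 27%: within a point of each other: in this class the two halves do not part; this step is of the less downhill half. Beside two other classes computed alike, from the most downhill on, each with its median reaction energy and the median of how far the bonds have come at its saddle points: this step's own class, 104 steps: -39.9 kcal/mol, 26%; 62 steps of the kind a 1,3-dipolar cycloaddition of a nitrone to an imine: -12.4 kcal/mol, 44%; 50 steps of the kind a 1,2-shift of silicon from carbon to oxygen in an acylsilane: +32.5 kcal/mol, 56%. A next step of this step's class has 2 points to allow for around the class's median: eight of ten or more of its steps keep within that. B3LYP-D3(BJ)/def2-SVP puts this step's reaction energy too high: on the same geometries ωB97M-V/def2-TZVP gives -50.6 kcal/mol. At ωB97M-V/def2-TZVP the median reaction energy for this step's class would be about -51 kcal/mol in place of -39.9 kcal/mol.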